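Which bonds have to be made and broken in `C[Se@:8](=[O:1])[C:6]1([CH2:4]c2ccccc2)CCC1>>C[Se:8][OH:1].c1ccc([CH:4]=[C:6]2CCC2)cc1`?

The step drawn here, read from left to right, is a selenoxide syn elimination.

H4-O1 forms, while H4-C4 and C6-Se8 break. H4 passes from C4 to O1, and C4-C6 rises to a double bond.

What sits at the reacting atoms of the reactant? Se8 bears a methyl group, the doubly bonded oxygen O1 and the carbon C6, and it is a stereocentre as drawn. C6 is a member of a four-membered carbon ring, and its remaining bond goes to C4. C4 is a methylene carbon that holds H4, a second hydrogen and a phenyl group.

What stands on the right of the arrow? Two molecules do. One has Se8 singly bonded to O1, which now carries the former H4. The other is a hydrocarbon, an alkene whose C4 end bears the phenyl group and one hydrogen, and whose C6 end lies in the ring.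

All barriers rest on electronic energies from B3LYP-D3(BJ)/def2-SVP; every structure stays as optimised in the gas phase; a solvent model changes the energy alone; each barrier stands above the reactant at its lowest located minimum.

This step has a barrier of 20.6 kcal/mol in a conductor-like polarizable continuum model of acetonitrile and one of 19.9 kcal/mol in the SMD (solvation model based on density) continuum model of acetonitrile, a shift of -0.7 kcal/mol with the change of model.

In the class as counted, 148 steps, the median shift of the barrier is -0.4 kcal/mol; eight of ten lie between -0.7 kcal/mol and -0.1 kcal/mol; this step, itself counted, lies at the lower edge of that span.

For a further step that belongs to this class, take 0.4 kcal/mol off its barrier in the conductor-like model of acetonitrile to estimate the one in the SMD model of acetonitrile; that estimate has a margin of 0.3 kcal/mol, the span's greatest distance from the median; the margin is on the shift alone, not on how true either model is; at 0.3 kcal/mol the margin is over half of the median's 0.4 kcal/mol: the rule says which way the barrier shifts rather than how far.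

Carried out on this step, the rule gives 20.6 kcal/mol less 0.4 kcal/mol, that is 20.2 kcal/mol, beside 19.9 kcal/mol computed in the SMD model of acetonitrile; the two lie 0.3 kcal/mol apart, inside the margin; had nothing been taken off, 0.7 kcal/mol would lie between the two. On the same geometries the more reliable ωB97M-V/def2-TZVP puts this step's gas-phase barrier 7.5 kcal/mol higher than B3LYP-D3(BJ)/def2-SVP does.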